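The forecaster had the two drawn structures, the list of bonds that change, and the method. It had no energy, no distance and no bond order from the calculation.

The starting material is `NC1=NCC(N)=C1N`, a five-membered ring with one nitrogen in it and three amino groups on its carbons. In labelled form it is `N[C:1]1=[N:6]C[C:5](N)=[C:7]1N`. N6 is doubly bonded to C1 on one side and singly bonded to a methylene carbon on the other. That methylene carbon is also attached to C5. The product is `N[C:1]1=[C:7](N)[C:5]2(N)C[N:6]12`. Here C5-N6 forms across the ring. N6, the methylene carbon and C5 now make a three-membered ring, and N6, C1, C7 and C5 make a four-membered ring that shares the new bond. In the drawings C7-C5 drops to a single bond, C1-C7 rises to a double bond, and C1-N6 drops to a single bond. C5 ends up with four single bonds.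

The forecaster reasoned that making two small rings at once should leave the product high above the starting material. It reasoned also that the conjugation between the two unsaturated parts of the ring would be given up. The amino groups were expected to pay back only part of that cost. From a product placed so high, the forecaster inferred that the transition state should look like the product. The new bond would then be well formed at the top but still stretched beyond its final length. The forecaster expected the barrier to follow from the ring cost and the lost conjugation.

Now to the new bond itself. At the top of the path the calculation gives C5-N6 measuring 1.84 Å at the transition state, and the forecast of 1.90 Å for C5-N6 is 0.06 Å longer than the calculated value and counts as a hit. At the far end it gives C5-N6 measuring 1.55 Å at the product end of the path.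

A word on definitions: charges are IAO charges and bond orders are Wiberg bond orders in the IAO basis. The calculation gives a C5-N6 bond order of 0.53 at the transition state, and C5-N6 stands at 61% of its change in bond order. Around the ring it finds a C7-C5 bond order of 0.95, a C1-C7 bond order of 1.51 and a C1-N6 bond order of 1.07. On where the saddle point lies: the blind forecast that the transition state would be late holds: the saddle point is late. As for the course of the path, the path runs in one stage.

That leaves the energies, and here unless something else is named, an energy here is an electronic energy at B3LYP-D3(BJ)/def2-SVP in the gas phase, and a barrier is counted from the minimum at the reactant end of the path. For the whole step the calculation gives a reaction energy in electronic energy between the minima at the two ends of the path at B3LYP-D3(BJ)/def2-SVP in the gas phase that comes to 63.5 kcal/mol. For the climb it gives a 66.4 kcal/mol barrier in electronic energy above the minimum at the reactant end of the path at B3LYP-D3(BJ)/def2-SVP in the gas phase. On that height, the blind forecast of 50.0 kcal/mol for the barrier in electronic energy above the minimum at the reactant end of the path at B3LYP-D3(BJ)/def2-SVP in the gas phase lies 16.4 kcal/mol under the calculated value.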